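Begin with what the drawing gives. The reactant `C[C@H]1N[C@H]1[C@H]1[CH2:3][NH:6]1` holds two three-membered rings, each made of two carbons and one nitrogen, joined carbon to carbon. One ring bears a methyl group. The other has a methylene carbon, C3, bonded directly to the ring nitrogen N6. With labels the reactant reads `C[C@H]1N[C@H]1[C@@H]1[NH:6][CH2:3]1`, and the product reads `C[C@H]1N[C@H]1[C@@H]1[NH2+:6][CH-:3]1`.

What has to change between the two drawings? The hydrogen H3 leaves C3 and arrives on N6. The bond C3-H3 breaks. The bond N6-H3 forms. C3 and N6 remain neighbours, so the hydrogen moves from one atom to the atom next to it, and the reacting atoms C3, H3 and N6 form a ring of three at the transition state. In the product as drawn, C3 carries a formal negative charge and N6 a formal positive one.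

How high is the barrier of such a shift, and what can be said about it before this molecule itself is treated? A set of related reactions is wanted, and the sceptic asks at once what makes them related and how many were counted.

The class is defined by the bonds that form and break (N6-H3 forms, and C3-H3 breaks), by one reactant molecule and by the data set of Grambow, Pattanaik and Green, computed anew at B3LYP-D3(BJ)/def2-SVP; nothing else is shared by rule. The numbers of the class are counted over 52 of the reactions of this class from the data set of Grambow, Pattanaik and Green that we have computed anew, drawn by lot, each with a path of our own that joins its two ends.

An energy is about to be named, and its convention must be known beforehand: what follows is electronic energy at ωB97M-V/def2-TZVP on geometries from B3LYP-D3(BJ)/def2-SVP in the gas phase wherever nothing else is named, with each barrier counted from the minimum at the reactant end of the path.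

How close does such a set come when it is asked about its own members? The test over the set yields a mean absolute error of 8.9 kcal/mol for the card's own estimate of the barrier in electronic energy (the median of the other members), each member left out in turn.

Where does the set itself lie? Its middle is a median barrier of the class of 75.6 kcal/mol in electronic energy above the minimum at the reactant end of the path. Toward the bottom of its spread stands a 10th-percentile barrier of the class of 64.9 kcal/mol.

What does that say for the molecule at hand? Here the class card's estimate of 75.8 kcal/mol for the barrier in electronic energy above the minimum at the reactant end of the path at ωB97M-V/def2-TZVP//B3LYP-D3(BJ)/def2-SVP in the gas phase, made without this reaction, came out 6.8 kcal/mol too high.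

And what does the treatment of this reaction itself yield? The path from `C[C@H]1N[C@H]1[C@H]1CN1` to its saddle point has a barrier of 69.0 kcal/mol in electronic energy above the minimum at the reactant end of the path at ωB97M-V/def2-TZVP//B3LYP-D3(BJ)/def2-SVP in the gas phase. How much of that climb is given back on the way to the charge-separated product? The two ends of the path are separated by a reaction energy of 54.9 kcal/mol in electronic energy between the minima at the two ends of the path at ωB97M-V/def2-TZVP//B3LYP-D3(BJ)/def2-SVP in the gas phase. As for the place of the saddle point along the path, the transition state is late.

The lengths remain. How long is the breaking bond at the saddle points of the set? The counted reactions show a median C3-H3 length of 1.39 Å at the transition states of the class, between a 10th-percentile C3-H3 length of 1.35 Å and a 90th-percentile C3-H3 length of 1.57 Å. For the forming bond the set has a 10th-percentile N6-H3 length of 1.12 Å.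

How do the set's estimates stand for this one molecule? For the breaking bond, the class card's estimate of 1.39 Å for C3-H3 at the transition state, made without this reaction, came out 0.02 Å too short. For the forming bond, the class card's estimate of 1.18 Å for N6-H3 at the transition state, made without this reaction, came out 0.02 Å too long. The optimised saddle point of this reaction has 1.16 Å for N6-H3 and 1.41 Å for C3-H3 at the transition state.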